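What happens, bond by bond and in energy, when the carbene `F[C]F` meets the alkyne `CCC#CC1CCC1`?

In `F[C:1][F:8].CC[C:6]#[C:2]C1CCC1>>CC[C:6]1=[C:2](C2CCC2)[C@:1]1(F)[F:8]`, C1 bears two fluorine atoms and has no other neighbours, C6 bears an ethyl group and C2 bears a cyclobutyl group. C6 and C2 are joined by a triple bond. Two bonds form, C1-C6 and C1-C2. C6 and C2 stay joined, by a double bond in the product as drawn. The drawn product holds a three-membered ring that bears both fluorines. As drawn, from left to right, this step is an addition of a singlet carbene to an alkyne (a cyclopropene forms).

From these structures one would expect a real climb. The forecaster reasoned that the lone pairs of the two fluorines would temper the empty orbital of the carbene. The forecaster judged the alkyne a less willing partner than an alkene, so a real barrier should stand above the complex of the partners. The forecaster reasoned that the alkyl groups on C2 and C6 would hardly set the two carbons apart electronically. The forecaster pictured the cyclobutyl group at C2 as the bigger neighbour, so the carbene should lean toward C6 and C1-C6 should change before C1-C2. The forecaster argued that two strong new bonds and the loss of a carbene would make the step strongly downhill, and that the transition state should lie early. The path was expected to run in one stage, with a single smooth descent from the transition state.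

Now for the calculation. Energies are given in electronic energy at B3LYP-D3(BJ)/def2-SVP in the gas phase, unless something else is named, and a barrier is counted from the complex of the two partners. Bond orders are Wiberg bond orders in the IAO basis.

Where does the transition state lie? The transition state lies at 35% of the stretch of the path in which the bonds change. The blind forecast that the transition state would be early holds: judged by how far the bond changes have come at the transition state, 33% on average (under 40% early, over 60% late), the transition state is early; the per cent of the stretch says where it lies on the way, which is another measure.

How high is that saddle point? The calculation gives a 9.9 kcal/mol barrier in electronic energy above the complex of the two partners at ωB97M-V/def2-TZVP//B3LYP-D3(BJ)/def2-SVP in the gas phase. Next to it comes a 5.6 kcal/mol barrier in electronic energy above the complex of the two partners at B3LYP-D3(BJ)/def2-SVP in the gas phase. The blind forecast of 12.0 kcal/mol for the barrier in electronic energy above the complex of the two partners at B3LYP-D3(BJ)/def2-SVP in the gas phase came out 6.4 kcal/mol too high.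

Do C1-C6 and C1-C2 change together or one after the other? The blind forecast that C1-C6 would change before C1-C2 along the path has the numbers leaning in its favour: they put C1-C6 ahead, though not by enough on every measure for a firm call. C1-C6 reaches half of its change at 42% of the stretch of the path in which the bonds change, and C1-C2 reaches half of its change at 52% of that stretch.

Turning to C1 and its two partners C2 and C6, 52% into the stretch of the path in which the bonds change, the electronic energy at B3LYP-D3(BJ)/def2-SVP in the gas phase stands at 2.2 kcal/mol above the complex of the two partners; C1-C6 is 1.69 Å long (bond order 0.71), C1-C2 is 2.32 Å long (0.52). At the same two bonds, 98% into that stretch the energy stands at -22.4 kcal/mol; C1-C6 is 1.41 Å long (bond order 1.04), C1-C2 is 1.66 Å long (0.86).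

The point at 98% of that stretch is not the path's end: its energy stands 28.9 kcal/mol above the minimum at the product end of the path. Across the whole step the calculation finds a -51.3 kcal/mol reaction energy in electronic energy between the minima at the two ends of the path at B3LYP-D3(BJ)/def2-SVP in the gas phase.

The blind forecast that the path would run in one stage holds: the path has a single stage.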